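`CC=[C:9]=[C:3]=[CH:4][CH2:7][CH3:1]`

The forecaster's first thought was that H1 on C1 could reach C9 through a ring of six reacting atoms. I want to retell that thought before I look at anything computed.

I put the reactant down myself: `CC=[C:9]=[C:3]=[CH:4][CH2:7][CH3:1]`. The products are `[CH2:1]=[CH2:7]` and `C/C=[CH:9]\[C:3]#[CH:4]`. From the drawings I read the changes. C9-H1 forms. C1-H1 breaks. C7-C4 breaks. C7-C1 rises to a double bond. C9-C3 drops to a single bond. C3-C4 rises to a triple bond. That is all I need from the structures.

Now the reasoning toward the height of the barrier. The forecaster reasoned that a carbon-carbon bond and a carbon-hydrogen bond must both be largely broken at the transition state. It thought that nothing in a plain hydrocarbon would compensate for this by stabilising charge. The forecaster argued that the cumulated double bonds make the reactant a high-energy arrangement, and that this should bring the barrier down. It reasoned that the products gain a triple bond conjugated with a double bond, and it expected a favourable fragmentation from that. The forecaster judged C9 to be a good acceptor for the hydrogen. It expected the barrier to be eased by these features.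

Then the look of the transition state. The forecaster pictured H1 roughly between C1 and C9, with the new bond to C9 partly made. It expected C7-C4 to be stretched and about equally advanced in its breaking. The forecaster thought that the favourable energetics would pull the geometry toward the reactant, but it reasoned that the demands of bond breaking would pull the other way. It concluded that the transition state should be central.

I commit to that retelling and turn to the calculation.

The RGD1 data set reports no path followed from this saddle point at a DFT level; it assigned the saddle point to this reaction with a trained classifier. The saddle point and the energies are the set's: electronic energies at B3LYP-D3/TZVP in the gas phase, each side as the set optimised it, each molecule on its own. Ours, at B3LYP-D3(BJ)/def2-SVP on the set's geometries, are the bond orders (Wiberg, IAO basis) and the IAO charges.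

I take the hydrogen's new bond as my opening question. The optimised saddle point has a C9-H1 distance of 1.22 Å at the transition state. On that length, the forecast of 1.45 Å for C9-H1 was 0.23 Å too long. For the hydrogen's two contacts, C9-H1 at the transition state, 1.22 Å, is shorter than C1-H1, 1.60 Å.

Next the carbon-carbon bond. In the same structure I find a C7-C4 distance of 1.92 Å at the transition state. The forecast of 2.12 Å for C7-C4 was 0.20 Å too long.

Now the energies. The fragmentation comes with a reaction energy of 21.2 kcal/mol. That is uphill, so in electronic energy at this level the guess of a favourable fragmentation does not hold. The way back has a reverse barrier above the separate products that comes to 33.3 kcal/mol. In the forward direction the calculation finds a barrier above the reactant that comes to 54.5 kcal/mol. Here the verdict is plain: the blind forecast of 45.0 kcal/mol for the barrier was 9.5 kcal/mol too low.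

How far has each bond come? By the bond orders, C9-H1 has made 67% of its change in bond order at the transition state, and C1-H1 has made 69% of its change in bond order. For the third bond, C7-C4 has made 47% of its change in bond order. So C7-C4 lags behind the hydrogen's two bonds, where the forecaster expected it to be about equally advanced. Over all of them, the three forming and breaking bonds have made 61% of their change in bond order on average. As to where the saddle point stands, the blind forecast that the transition state would be central does not hold: the saddle point is late.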